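Which bonds change in `N#C[C:9]1(C#N)[CH2:7][N:5]1c1ccc(OC(F)(F)F)cc1>>N#C[C-:9](C#N)[N+:5](c1ccc(OC(F)(F)F)cc1)=[CH2:7]`, what barrier do two kinds of calculation give it on one set of geometries, and what does that say for a next step of the same class? The step drawn here, read from left to right, is a ring opening of an aziridine to an azomethine ylide.

C9-C7 has to break and N5-C7 rises to a double bond; no new bond between unconnected atoms has to be made. The reactant has one three-membered ring, made up of N5, C7 and C9. C7 is the methylene carbon of that ring and carries two hydrogens beside its bonds to N5 and C9. C9 carries two cyano groups, and with its two ring bonds it has four single bonds to four neighbours, none of them a hydrogen. N5 is neutral as drawn and has three single bonds: to C7, to C9 and to an aryl ring. That aryl ring is a six-membered benzene ring, and it carries a trifluoromethoxy group at the position para to N5. The oxygen of that group joins the ring to a carbon bearing three fluorines. The cyano groups, the aryl ring and the trifluoromethoxy group are drawn alike on both sides of the step.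

C9-C7 is lost, so the three-membered ring opens to a chain of C7, N5 and C9. In the product C7 is a methylene end, doubly bonded to N5. N5 holds C9 and the aryl ring as well and now bears a formal positive charge. C9 holds N5 and its two cyano groups and now bears a formal negative charge. The two charges balance, so the product is neutral overall, as the reactant is.

Counted from the reactant at its lowest located minimum: electronic energies, gas phase, geometries from B3LYP-D3(BJ)/def2-SVP throughout. +0.7 kcal/mol: by so much this step's barrier moves from B3LYP-D3(BJ)/def2-SVP, 24.5 kcal/mol, to B3LYP-D3(BJ)/def2-TZVP, 25.2 kcal/mol. For that change the class's median is +0.6 kcal/mol over 57 steps computed alike; eight of ten lie between 0.0 kcal/mol and +0.6 kcal/mol; this step lies over the upper end of that span. For a next step of this class computed alike: add the class's median to the barrier at B3LYP-D3(BJ)/def2-SVP and allow for 0.6 kcal/mol: so near the sum came to the barrier at B3LYP-D3(BJ)/def2-TZVP in eight of ten or more of these steps. For this step the sum is 25.1 kcal/mol and the barrier at B3LYP-D3(BJ)/def2-TZVP 25.2 kcal/mol: 0.1 kcal/mol apart, within the allowance. On the same geometries the more reliable ωB97M-V/def2-TZVP gives this step a barrier of 32.7 kcal/mol.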